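A methyl group on the nitrogen, a bare methylene at one end of the ylide and a fluorophenyl ring at the other: that was what the forecaster noticed first in `C/[N+:3]([CH2-:4])=[CH:8]\c1ccc(F)cc1.FC(F)[C:6]#[CH:9]>>C[N:3]1[CH2:4][CH:9]=[C:6](C(F)F)[C@H:8]1c1ccc(F)cc1`. The step drawn here, read from left to right, is a 1,3-dipolar cycloaddition of an azomethine ylide to an alkyne. Partner A is `[CH2-:4]/[N+:3](C)=[CH:8]/c1ccc(F)cc1`, which bears N3, C4 and C8, and partner B is `[CH:9]#[C:6]C(F)F`, which bears C6 and C9. C4 and C8 are the two ends of partner A, with N3 between them. C6 and C9 are the two carbons of the triple bond in partner B; C6 carries the difluoromethyl group and C9 carries a hydrogen. The drawn product, `C[N:3]1[CH2:4][CH:9]=[C:6](C(F)F)[C@H:8]1c1ccc(F)cc1`, is a five-membered ring of N3, C4, C9, C6 and C8, and its two new bonds are C4-C9 and C8-C6. C6-C9 is a double bond in that ring, N3-C8 has dropped from a double to a single bond, and the difluoromethyl group stays on C6.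

The forecaster judged the ylide to be of the nonstabilized type. It reasoned that such a ylide should react mainly as a nucleophile. The forecaster reasoned that C4 should be the more carbanion-like end and should open the attack. It thought partner B mildly electron-poor because of the inductive pull of the difluoromethyl group on C6. The forecaster argued that the exposed terminal carbon C9 should be the better site for that attack. The forecaster concluded that C4-C9 should be the shorter of the two forming bonds at the transition state, and that C8-C6 should still be long. The forecaster reasoned that a strong match between ylide and alkyne should help the barrier from the separated molecules, while the cost of bending the alkyne should count against it. It expected some loss of conjugation to count against it as well. The forecaster expected a strongly exothermic step, and it concluded that the transition state should be early with both forming bonds long.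

The calculation locates a saddle point that has a single imaginary frequency of 201i cm-1. The optimised structure there has C8-C6 at 2.62 Å at the transition state. The forecast of 2.60 Å for C8-C6 is 0.02 Å shorter than the calculated value and counts as a hit. The other forming bond comes out as C4-C9 at 2.51 Å. The forecast of 2.20 Å for C4-C9 is 0.31 Å shorter than the calculated value. For scale, the finished ring has C8-C6 at 1.51 Å at the product end of the path and C4-C9 at 1.50 Å.

Energies are given in electronic energy at M06-2X/def2-TZVP//B3LYP-D3(BJ)/def2-SVP in the gas phase and a barrier is counted from the separated molecules, unless something else is named. Twisting partner A into shape takes 2.8 kcal/mol of electronic energy to distort partner A into its transition-state shape at B3LYP-D3(BJ)/def2-SVP in the gas phase. Partner B asks for 4.2 kcal/mol of electronic energy to distort partner B into its transition-state shape at B3LYP-D3(BJ)/def2-SVP in the gas phase. Against those costs stands an electronic interaction energy of -15.2 kcal/mol between the two distorted partners at the transition state at B3LYP-D3(BJ)/def2-SVP in the gas phase. The whole step, from start to ring, carries a reaction energy of -89.9 kcal/mol in electronic energy between the separate, relaxed molecules of the two sides at M06-2X/def2-TZVP//B3LYP-D3(BJ)/def2-SVP in the gas phase. Next comes the height of the saddle point, with a barrier of 2.5 kcal/mol in electronic energy above the complex of the two partners at M06-2X/def2-TZVP//B3LYP-D3(BJ)/def2-SVP in the gas phase. From the starting molecules, the figure is a barrier of -5.2 kcal/mol in electronic energy above the separated molecules at M06-2X/def2-TZVP//B3LYP-D3(BJ)/def2-SVP in the gas phase. The blind forecast of 8.0 kcal/mol for the barrier in electronic energy above the separated molecules at M06-2X/def2-TZVP//B3LYP-D3(BJ)/def2-SVP in the gas phase lies 13.2 kcal/mol over the calculated value. Counted from the separated molecules this barrier is negative: the two first bind to a complex 7.7 kcal/mol below them, and the saddle point still lies below where they started.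

By bond order is meant the Wiberg bond order in the IAO basis, by charge the IAO charge, at B3LYP-D3(BJ)/def2-SVP. With that meaning, the two forming bonds appear as C8-C6 with a bond order of 0.14 at the transition state and C4-C9 with a bond order of 0.19. The bonds already in place show C8-N3 with a bond order of 1.31, C4-N3 with a bond order of 1.35 and C6-C9 with a bond order of 2.67. Charge moves between the partners on the way there: partner A has given up 0.14 e of charge at the transition state, and partner B has taken up 0.14 e of charge at the transition state. The methylene carbon has -0.34 e on C4 at the reactant end of the path, and at the saddle point it has -0.29 e on C4 at the transition state. The terminal alkyne carbon has -0.18 e on C9 at the reactant end of the path, and at the saddle point it has -0.20 e on C9 at the transition state. C8-C6 has covered 11% of the way to its product bond order, and C4-C9 has covered 15% of the way to its product bond order. On average the two forming bonds stand at 13% of their change in bond order. At the transition state, C4-C9 and C8-C6 are about equally far along, with a synchronicity of 0.85 at the transition state. The blind forecast that the transition state would be early holds: the saddle point is early.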